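Notes on one step, drawn as `O=C[CH:1]1[CH2:5][CH2:9][CH2:3]1>>[CH2:9]=[CH2:5].O=C[CH:1]=[CH2:3]`.

The forecaster thought of a four-membered ring splitting across two opposite bonds into two alkenes.

First, reading the drawing. The reactant `O=C[CH:1]1[CH2:5][CH2:9][CH2:3]1` is a four-membered ring of C1, C5, C9 and C3, and the formyl group stands on C1. C1 is joined to C5 and to C3, and C9 is joined to C5 and to C3. Two bonds break, C1-C5 and C9-C3. C1-C3 rises to a double bond in the enal, and C5-C9 rises to a double bond in ethylene. The formyl group stays attached to C1 all the way.

Now the line of reasoning from these structures alone. The forecaster reasoned that breaking two sigma bonds of the ring while forming two pi bonds would be a thermally unfavorable concerted process. It reasoned that the two bonds would come apart out of step, even though a single transition state was assumed. The forecaster argued that the formyl group on C1 would decide which bond goes first. Loosening C1-C5 should put partly unpaired character on C1, and the carbonyl should take that character up by delocalization. C9-C3 was thought to have no such help. The forecaster pictured a stretched structure at the saddle point. C1-C5 should be on its way to breaking, and C9-C3 should be only moderately elongated. The forecaster reasoned that two strong bonds would have to weaken before the pi bonds could compensate, and it thought that opening the ring and the formyl group on the leading carbon would take some of that cost back. The forecaster concluded that the transition state would sit in the central region of the path, with one bond leading.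

Now the calculation, geometry first. Inside the closed ring the calculation has C1-C5 measuring 1.54 Å at the reactant end of the path and C9-C3 measuring 1.55 Å.

Next, the saddle point. The optimised structure has C1-C5 measuring 2.16 Å at the transition state; the forecast of 2.25 Å for C1-C5 is 0.09 Å longer than the calculated value and counts as a hit. For the other breaking bond the same geometry shows C9-C3 measuring 1.87 Å. The forecast of 1.95 Å for C9-C3 is 0.08 Å longer than the calculated value and counts as a hit. Side by side, C1-C5 at the transition state, 2.16 Å, is longer than C9-C3, 1.87 Å.

The motion across the saddle comes with a single imaginary frequency of 728i cm-1. Looking at that motion bond by bond, C1-C5 makes up 31% of the stretching of the two breaking bonds in the imaginary mode, and C9-C3 makes up 69% of the stretching of the two breaking bonds in the imaginary mode.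

A note on terms for what comes now: charges are IAO charges and bond orders are Wiberg bond orders in the IAO basis, at B3LYP-D3(BJ)/def2-SVP. The two breaking bonds show a C1-C5 bond order of 0.23 at the transition state and a C9-C3 bond order of 0.50. On the alkene side stand a C1-C3 bond order of 0.99 and a C5-C9 bond order of 1.19. Written as a comparison for my later self, the bond order of C9-C3 at the transition state, 0.50, is larger than that of C1-C5, 0.23.

Charges next, one ring carbon at a time. The calculation has C1 with a charge of -0.15 e at the reactant end of the path and C1 with a charge of -0.34 e at the transition state. The next atom round the ring brings C5 with a charge of -0.24 e at the reactant end of the path and C5 with a charge of -0.08 e at the transition state. Going on round, there is C9 with a charge of -0.24 e at the reactant end of the path and C9 with a charge of -0.30 e at the transition state. The remaining ring carbon brings C3 with a charge of -0.23 e at the reactant end of the path and C3 with a charge of -0.13 e at the transition state.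

Back to the bonds: how far has each one come? C1-C5 has covered 77% of the way to its product bond order, and C9-C3 has covered 51% of the way to its product bond order. On average the two breaking bonds stand at 64% of their change in bond order. C1-C5 is further along than C9-C3 at the transition state, and along the path the bonds change in one stage. On the position along the path, the blind forecast that the transition state would be central does not hold: this is a late transition state.

Energies are the remaining question, and they need their convention: barriers are counted from the minimum at the reactant end of the path; unless something else is named they are given in electronic energy, in the gas phase, at M06-2X/def2-TZVP//B3LYP-D3(BJ)/def2-SVP. For the whole step the calculation has a 22.6 kcal/mol reaction energy in electronic energy between the minima at the two ends of the path at M06-2X/def2-TZVP//B3LYP-D3(BJ)/def2-SVP in the gas phase. The height of the saddle is the final item in these notes. Keeping the structures of the saddle point and of the minima on both sides as B3LYP-D3(BJ)/def2-SVP gave them, the barrier in electronic energy above the minimum at the reactant end of the path in the gas phase is 75.6 kcal/mol at B3LYP-D3(BJ)/def2-SVP, 76.9 kcal/mol at ωB97M-V/def2-TZVP and 73.3 kcal/mol at M06-2X/def2-TZVP. The blind forecast of 57.0 kcal/mol for the barrier in electronic energy above the minimum at the reactant end of the path at M06-2X/def2-TZVP//B3LYP-D3(BJ)/def2-SVP in the gas phase lies 16.3 kcal/mol under the calculated value.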